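Picture what the forecaster had in front of it, and what it lacked. It had the two drawn structures, the list of bonds that change, the method and the medium. It had no optimised geometry, no energy, no bond order. You are in the same position for the next few minutes, so look at the structures with me.

The reactant is `N[C:5](C[CH2:8][C:4](=O)O)=[C:2](O)O`. The carbon C5 bears an amino group and is joined by a double bond to C2, which bears two hydroxyl groups. From C5 a chain of two methylene carbons runs out to C8, and C8 is tied to the carboxyl carbon C4. The product is `N[C:5]1([C:2](O)(O)[C:4](=O)O)C[CH2:8]1`. What has to happen? C8-C5 forms, and with the methylene carbon between them that closes a three-membered ring. C2-C4 forms, while C8-C4 breaks, so the carboxyl group moves from C8 to C2. The double bond C2-C5 drops to a single bond. The reacting atoms C8, C5, C2 and C4 make up a ring of four atoms at the transition state. No proton moves.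

How did the forecaster get from there to numbers? The forecaster pictured one cyclic event, in which the carboxyl carbon would bridge its old and its new partner as it migrates. It reasoned that the breaking bond is an ordinary link between two carbons with no leaving group to help, and that a small ring would have to be built in the same move. The forecaster thought that the amino group and the two hydroxyl groups push electron density into the double bond, and that this should ease the closure onto C5. It reasoned that the carbonyl of the migrating group could take up some density on the way. Even with these helps the forecaster expected a costly climb. On geometry, the forecaster expected the ring closure to run ahead because of the push from the double bond, and it expected the bond to the migrating carbon to trail at a greater distance. The saddle point as a whole should, to the forecaster, sit in the middle of the path.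

Now the calculation. How high is the climb? A word on conventions comes ahead of it: energies are given in electronic energy at M06-2X/def2-TZVP//B3LYP-D3(BJ)/def2-SVP in the gas phase, unless something else is named, and a barrier is counted from the minimum at the reactant end of the path. For this rearrangement the result is a 59.2 kcal/mol barrier in electronic energy above the minimum at the reactant end of the path at M06-2X/def2-TZVP//B3LYP-D3(BJ)/def2-SVP in the gas phase. Set against that number, the blind forecast of 55.0 kcal/mol for the barrier in electronic energy above the minimum at the reactant end of the path at M06-2X/def2-TZVP//B3LYP-D3(BJ)/def2-SVP in the gas phase lies 4.2 kcal/mol under the calculated value.

Next, where are the atoms at the saddle point? Take the ring closure, where the optimised structure has C8-C5 at 2.08 Å at the transition state. The forecast of 2.00 Å for C8-C5 is 0.08 Å shorter than the calculated value and counts as a hit. For scale, the finished ring bond is C8-C5 at 1.50 Å at the product end of the path.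

And the bond to the migrating carboxyl carbon? The same structure shows C2-C4 at 1.55 Å at the transition state, and the path ends with C2-C4 at 1.54 Å at the product end of the path. On this distance, the blind forecast of 2.30 Å for C2-C4 at the transition state is 0.75 Å longer than the calculated value. The bond being given up appears as C8-C4 at 2.18 Å.

How far has each bond come in electronic terms? You need one definition here: by bond order is meant the Wiberg bond order in the IAO basis, by charge the IAO charge, at B3LYP-D3(BJ)/def2-SVP. Counted that way, C2-C4 has covered 98% of the way to its product bond order at the transition state, whereas C8-C5 has covered 31% of the way to its product bond order. For the breaking bond, C8-C4 has covered 61% of the way to its product bond order. As for the sequence, along the path C8-C5 lags behind C2-C4, and the path runs in two stages through a single transition state, with no minimum between them. The forecaster's guess that the ring closure would run ahead does not hold. Over the whole set, the three forming and breaking bonds have made 63% of their change in bond order on average at the transition state. That leaves the place of the saddle point on the path: the blind forecast that the transition state would be central does not hold: the saddle point is late.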